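`N#Cc1ccc(/[CH:2]=[CH:3]/[CH2:4][B:6](Cl)Cl)cc1`

Student: What happens to the boron atom when this molecule rearranges, and what does it cost?

Tutor: Begin with the bonds that have to be made and broken: B6-C2 forms and B6-C4 breaks. Here is the reaction as drawn, each reacting atom carrying its label: `N#Cc1ccc(/[CH:2]=[CH:3]/[CH2:4][B:6](Cl)Cl)cc1>>N#Cc1ccc([C@H:2]([CH:3]=[CH2:4])[B:6](Cl)Cl)cc1`

As drawn, from left to right, this step is a 1,3-borotropic shift of an allylboron compound.

Read the left side slowly, atom by atom. B6 carries two chlorine atoms and one carbon, C4, a methylene end. C4 is joined to C3, and C3 is double-bonded to C2. C2 carries the benzene ring, and the cyano group stands on that ring across from the chain. Now the right side. B6 still carries its two chlorine atoms, but its carbon is now C2, the atom on the ring. A double bond joins C3 and C4, and C4 is the end of the chain. The ring and the cyano group are drawn alike on both sides.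

The drawing asks for a change in the chain as well. In the same step, C4-C3 rises to a double bond and C3-C2 drops to a single bond. How high the path goes and how the atoms stand along it is for the calculation to tell. Two conventions come with its numbers. Unless something else is named, an energy here is an electronic energy at B3LYP-D3(BJ)/def2-SVP in the gas phase, and a barrier is counted from the minimum at the reactant end of the path. Also, bond orders are Wiberg bond orders in the IAO basis.

Watch B6 and its two carbon neighbours, C2 and C4: at 3% of the stretch of the path in which the bonds change the electronic energy at B3LYP-D3(BJ)/def2-SVP in the gas phase is 10.6 kcal/mol above the minimum at the reactant end of the path, with B6-C2 at 2.58 Å (bond order 0.10), B6-C4 at 1.58 Å (0.95). The path runs in one stage.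

How high is the top of that path? The calculation gives a 26.3 kcal/mol barrier in electronic energy above the minimum at the reactant end of the path at B3LYP-D3(BJ)/def2-SVP in the gas phase. Beside it stands a 22.7 kcal/mol barrier in electronic energy above the minimum at the reactant end of the path at ωB97M-V/def2-TZVP//B3LYP-D3(BJ)/def2-SVP in the gas phase.

Where does the transition state lie? The transition state lies at 58% of the stretch of the path in which the bonds change.

And how far have the two bonds come by then? The two forming and breaking bonds have made 57% of their change in bond order at the transition state, on average: by that measure (under 40% early, over 60% late) it is central; where it lies on the way, in per cent of the stretch, is another measure.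

Return to B6 and look at C2 and C4 once again: at 58% of the stretch of the path in which the bonds change the electronic energy at B3LYP-D3(BJ)/def2-SVP in the gas phase is 26.3 kcal/mol above the minimum at the reactant end of the path, with B6-C2 at 1.77 Å (bond order 0.62), B6-C4 at 1.89 Å (0.52).

At 58% of that stretch the path is not yet at its end: the energy there lies 19.5 kcal/mol above the minimum at the product end of the path. The step has a reaction energy of 6.8 kcal/mol in electronic energy between the minima at the two ends of the path at B3LYP-D3(BJ)/def2-SVP in the gas phase.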